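`COC(=O)c1cccc([C:2]#[N+:9][S-:8])c1.CO[CH:3]=[CH2:5]>>COC(=O)c1cccc([C:2]2=[N:9][S:8][CH2:5][C@@H:3]2OC)c1`

`COC(=O)c1cccc([C:2]#[N+:9][S-:8])c1.C[CH:3]=[CH2:5]>>COC(=O)c1cccc([C:2]2=[N:9][S:8][CH2:5][C@@H:3]2C)c1`

As drawn, from left to right, either reaction is a 1,3-dipolar cycloaddition of a nitrile sulfide to an alkene.

The two structures differ at a single position: the group on C3 of the alkene is methoxy in the methoxy member and methyl in the methyl member. The nitrile sulfide is the same molecule in both reactions. Its benzene ring carries a methyl ester and, meta to that ester, the chain of C2, N9 and S8, with a triple bond C2-N9, a formal positive charge on N9 and a formal negative charge on S8. Its partner is methyl vinyl ether in the methoxy member and propene in the methyl member; in each alkene, C3 is double-bonded to the methylene end C5.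

Two bonds form in either reaction: C2-C3 joins the nitrile carbon to the substituted alkene carbon, and S8-C5 joins the sulfur to the methylene end. No bond breaks as drawn. C3-C5 drops to a single bond, and C2-N9, drawn triple in the reactant, is drawn double in the product. The varied group stands directly on C3, an atom that gains a bond; it is attached through oxygen in the methoxy member and through carbon in the methyl member. The ester group lies further off, on the benzene ring.

Each product holds a five-membered ring of three carbons, one nitrogen and one sulfur, joined to the benzene ring at C2. C3, a stereocentre as drawn, carries the methoxy group in the methoxy member's product and the methyl group in the methyl member's product.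

The barriers are given in electronic energy, all of them at B3LYP-D3(BJ)/def2-SVP; the zero of both barriers is the separated molecules; two barriers that lie 1.0 kcal/mol or less apart count as too close to call; the geometries come from the gas phase for both media.

The methoxy member's barrier stands at 7.8 kcal/mol and the methyl member's at 5.8 kcal/mol in the gas phase: the methyl member has the lower barrier, by 2.0 kcal/mol.

In a conductor-like polarizable continuum model of acetonitrile one finds a barrier of 11.0 kcal/mol for the methoxy member and of 8.1 kcal/mol for the methyl member; the methyl member's is the lower by 2.9 kcal/mol.

With the change of medium the methoxy member's barrier moves by +3.2 kcal/mol and the methyl member's by +2.3 kcal/mol: the gap (the methyl member's barrier less the methoxy member's) goes from -2.0 kcal/mol to -2.9 kcal/mol and so moves by 0.9 kcal/mol.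

Taking the counted pairs of the class together, 522 pairs of 364 reactions, a barrier's move has a median size of 2.9 kcal/mol, a gap's move one of 0.6 kcal/mol, and eight of ten gaps move by no more than 1.2 kcal/mol; the order that is called in the gas phase, in 284 pairs, stands in the conductor-like model of acetonitrile in 235, is turned round in 1 and is too close to call in 48; this pair is among those counted.

Should a further pair of this class come up, the gap in the conductor-like model of acetonitrile is usually found within 1.2 kcal/mol of the gap in the gas phase; against a gap's 0.6 kcal/mol, a barrier's own median move is 2.9 kcal/mol: twice as much or more; what is counted is what the change of medium does to a pair's gap, not the error of the continuum model.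

The gap of this pair moves by 0.9 kcal/mol, which lies within the 1.2 kcal/mol that covers eight cases of ten; the methyl member has the lower barrier in the gas phase and in the conductor-like model of acetonitrile alike: the order holds.

How often such an estimate holds was counted on some computed cases of the class; for further cases it may hold less often.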